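What do the two reactions look like as drawn? In the hydrogen member, `C[CH:1]=[CH2:2].N[NH:5][CH:7]=O>>C[C@H:1]([CH:7]=O)[CH2:2][NH:5]N`, an alkene meets a formyl hydrazine. C1 is the inner alkene carbon and bears a methyl group and a hydrogen. C2 is the terminal methylene carbon. N5 is bonded to the formyl carbon C7 and to an amino group. In the methyl member, `C[C:1](C)=[CH2:2].N[NH:5][CH:7]=O>>C[C:1](C)([CH:7]=O)[CH2:2][NH:5]N`, the hydrogen on C1 is replaced by a second methyl group, and nothing else differs.

Which bonds must change? C1-C7 forms, C2-N5 forms, and N5-C7 breaks. The four reacting atoms make up a ring of four at the transition state. The product is one molecule, with the formyl group on C1 and the hydrazine nitrogen on C2.

Where does the varied group sit? It sits directly on C1, an atom that gains a bond. In the product of the methyl member, `C[C:1](C)([CH:7]=O)[CH2:2][NH:5]N`, C1 carries four carbon neighbours; in `C[C@H](C=O)CNN` it keeps one hydrogen.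

What would one expect from the structures alone? The forecaster reasoned that a C1 with four carbon groups around it would leave little room for the approaching formyl carbon. It thought that this cost would be felt at the transition state, because C7 should come close to C1 within the small ring. The forecaster judged the electronic effect of the extra methyl group to be weak, and it expected any help from it to be outweighed. The hydrogen member was therefore expected to react over the lower barrier, with a moderate gap between the two.

How are the energies to be understood? In what comes next, energies are given in electronic energy at B3LYP-D3/TZVP in the gas phase, unless something else is named, and a barrier is counted from the separate reactants, each as the data set optimised it on its own. The energies are the RGD1 data set's own, at B3LYP-D3/TZVP; the set assigned each saddle point to its reaction with a trained classifier and reports no path followed from any of them at a DFT level; bond orders and charges are ours, at B3LYP-D3(BJ)/def2-SVP on the data set's geometries.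

What does the change do to the barrier? The calculation gives this answer: the barrier in electronic energy at B3LYP-D3/TZVP in the gas phase (above the separate reactants, each as the data set optimised it on its own) of the methyl member lies 1.8 kcal/mol above that of the hydrogen member. On which member lies where: the blind forecast that the hydrogen member would have the lower barrier holds: the barrier in electronic energy at B3LYP-D3/TZVP in the gas phase (above the separate reactants, each as the data set optimised it on its own) for the methyl member, 55.8 kcal/mol, is higher than that for the hydrogen member, 54.0 kcal/mol. On the size of the gap: the blind forecast of 2.0 kcal/mol for the gap by which the hydrogen member would lie below the other, both barriers taken in electronic energy at B3LYP-D3/TZVP in the gas phase (above the separate reactants, each as the data set optimised it on its own), came out 0.2 kcal/mol too large, which counts as a hit.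

What do the two transition states show? For the quantities below, charges are IAO charges and bond orders are Wiberg bond orders in the IAO basis, at B3LYP-D3(BJ)/def2-SVP on the data set's geometries. By the calculation, the transition state is central in both members. Across the reacting atoms and bonds, the two members are about the same in the mean share of their change in bond order that the three forming and breaking bonds have made, the charge on C7, the charge on N5, the charge on C2 and the synchronicity, all at the transition state.

What differs at the atom that bears the group? On C1 the calculation finds that the charge on C1 at the transition state of the methyl member, -0.07 e, is more positive than that at the transition state of the hydrogen member, -0.23 e.

What separates the two sides of each reaction in energy? By the calculation, the reaction energy in electronic energy at B3LYP-D3/TZVP in the gas phase (between the molecules of the two sides, each as the data set optimised it on its own) for the hydrogen member, -0.6 kcal/mol, is lower than that for the methyl member, 1.0 kcal/mol.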